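`C[NH:8][C:5]1(NN)[NH:6][CH:4]1N`

Three bonds carry this rearrangement: C4-N8 forms, while C4-N6 breaks and N8-C5 breaks. The reactant `C[NH:8][C:5]1(NN)[NH:6][CH:4]1N` is a three-membered ring made of C4, C5 and N6. C5 bears the methylamino nitrogen N8 and a hydrazinyl group outside the ring, and C4 bears an amino group. In the product `[H]/[N:6]=[C:5](/NN)[CH:4](N)[NH:8]C` the ring is gone. N8 with its methyl group now sits on C4, and N6 stays attached to C5 alone, where C5-N6 rises to a double bond. The whole change reads `C[NH:8][C:5]1(NN)[NH:6][CH:4]1N>>[H]/[N:6]=[C:5](/NN)[CH:4](N)[NH:8]C`. The reacting atoms C4, C5, N6 and N8 form a ring of four atoms at the transition state.

The drawn structures leave several matters open. Does the ring open while N8 is still held by C5, or does the transfer of N8 accompany the opening? Where on the path does the transition state lie? How high is the barrier?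

Two conventions are needed for what comes next. Throughout, by bond order is meant the Wiberg bond order in the IAO basis. Also, energies are given in electronic energy at B3LYP-D3(BJ)/def2-SVP in the gas phase, unless something else is named, and a barrier is counted from the minimum at the reactant end of the path.

The ring bond from C4 to N6 is the thing to inspect at a point near the reactant end, alongside the two bonds that involve N8. The calculation gives that at 25% of the stretch of the path in which the bonds change the electronic energy at B3LYP-D3(BJ)/def2-SVP in the gas phase is 30.3 kcal/mol above the minimum at the reactant end of the path, with C4-N8 at 2.42 Å (bond order 0.05), C4-N6 at 2.09 Å (0.52), N8-C5 at 1.44 Å (0.96).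

The next place to look is the top of the energy profile. What matters there is the position of N8 between its old partner C5 and its new partner C4, and what remains of the contact between C4 and N6. According to the calculation, at 61% of that stretch the energy is 41.4 kcal/mol, with C4-N8 at 2.11 Å (bond order 0.31), C4-N6 at 2.46 Å (0.11), N8-C5 at 1.57 Å (0.73).

The location of this point was one of the questions, and the calculation gives that the transition state comes at 61% of the stretch of the path in which the bonds change.

The question of sequence concerns the ring opening on one side and the two bonds to N8 on the other. For the new bond the calculation gives that along the path C4-N8 lags behind C4-N6. For the bond that N8 gives up, along the path C4-N6 changes before N8-C5. These two statements relate each bond of N8 to the ring bond only.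

There remains the height of the climb. The calculation gives a barrier of 41.4 kcal/mol in electronic energy above the minimum at the reactant end of the path at B3LYP-D3(BJ)/def2-SVP in the gas phase. Single-point energies on the same geometries give a barrier of 44.6 kcal/mol in electronic energy above the minimum at the reactant end of the path at ωB97M-V/def2-TZVP//B3LYP-D3(BJ)/def2-SVP in the gas phase.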